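`CN(C)c1ccc([C@@H:6]2[CH:5]=[CH:1][CH2:2]2)cc1>>CN(C)c1ccc(/[CH:6]=[CH:5]/[CH:1]=[CH2:2])cc1`

`c1ccc(C[C@H:6]2[CH:5]=[CH:1][CH2:2]2)cc1>>c1ccc(C/[CH:6]=[CH:5]/[CH:1]=[CH2:2])cc1`

As drawn, from left to right, either reaction is an electrocyclic ring opening of a cyclobutene.

What stays the same in the two reactions is the reacting core. In the 4-(dimethylamino)phenyl member and in the benzyl member alike, the reactant is a cyclobutene carrying one substituent, a ring of four carbons with one double bond. Going round that ring, the atoms are C6, C5, C1 and C2: C5 and C1 are the doubly bonded carbons, C2 is a methylene carbon, and C6 is the saturated carbon that holds the substituent and one hydrogen. In both members C6-C2 breaks, and no new bond forms between atoms that were apart. Across the same carbons, C6-C5 rises to a double bond, C1-C2 rises to a double bond, and C5-C1 drops to a single bond. The one group that is changed is the substituent on C6, an atom that loses a bond in the reaction. In the 4-(dimethylamino)phenyl member, C6 is bonded directly to a benzene ring, whose carbon para to that attachment bears a dimethylamino group. In the benzyl member, C6 is bonded to a methylene carbon, and that carbon carries an unsubstituted phenyl ring. The products are open-chain dienes, the chain running C6, C5, C1, C2 and ending in a terminal methylene at C2, with the same group on C6.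

For either member a barrier is the height above the reactant at its lowest located minimum; no lower barrier is named where the two lie within 1.0 kcal/mol; the energies at both levels rest on the geometries optimised at B3LYP-D3(BJ)/def2-SVP; the barriers are given in electronic energy, in the gas phase.

The 4-(dimethylamino)phenyl member comes to a barrier of 25.7 kcal/mol at B3LYP-D3(BJ)/def2-SVP, the benzyl member to one of 33.4 kcal/mol; the 4-(dimethylamino)phenyl member's is the lower by 7.7 kcal/mol.

At ωB97M-V/def2-TZVP, the 4-(dimethylamino)phenyl member has a barrier of 29.8 kcal/mol and the benzyl member one of 35.7 kcal/mol; the 4-(dimethylamino)phenyl member's is the lower by 5.9 kcal/mol.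

From B3LYP-D3(BJ)/def2-SVP to ωB97M-V/def2-TZVP the 4-(dimethylamino)phenyl member's barrier moves by +4.1 kcal/mol and the benzyl member's by +2.3 kcal/mol; taken as the benzyl member's barrier less the 4-(dimethylamino)phenyl member's, the gap is +7.7 kcal/mol at B3LYP-D3(BJ)/def2-SVP and +5.9 kcal/mol at ωB97M-V/def2-TZVP, a move of 1.8 kcal/mol.

Over 177 counted pairs, made of 120 reactions of this class, 2.3 kcal/mol is the median size of a barrier's move and 0.3 kcal/mol that of a gap's; eight of ten gaps move by 1.1 kcal/mol or less; where the gap is called at B3LYP-D3(BJ)/def2-SVP, in 110 pairs, the order holds at ωB97M-V/def2-TZVP in 99, turns in none and is too close to call in 11; this pair is one of those counted.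

Should a further pair of this class come up, the gap at B3LYP-D3(BJ)/def2-SVP carries over to ωB97M-V/def2-TZVP as it is, within 1.1 kcal/mol in eight cases of ten; a barrier by itself moves by 2.3 kcal/mol in the median, at least twice as far as a gap (0.3 kcal/mol); these numbers leave aside how near either level comes to the truth.

For this pair the gap's move is 1.8 kcal/mol: beyond the 1.1 kcal/mol that covers eight cases of ten; the pair's order holds: the 4-(dimethylamino)phenyl member has the lower barrier at B3LYP-D3(BJ)/def2-SVP and at ωB97M-V/def2-TZVP.

How often such an estimate holds was counted on some computed cases of the class; for further cases it may hold less often.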